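`Clc1cccc([C@@H:3]([C:6]#[CH:8])[O:2][CH:9]=[CH2:5])c1`

C5-C8 to make and O2-C3 to break: those are the two bonds to find in `Clc1cccc([C@@H:3]([C:6]#[CH:8])[O:2][CH:9]=[CH2:5])c1>>Clc1cccc([CH:3]=[C:6]=[CH:8][CH2:5][CH:9]=[O:2])c1`. The step drawn here, read from left to right, is a propargyl Claisen-type [3,3]-sigmatropic rearrangement to an allene.

What are you looking at on the left? A vinyl ether with a stereocentre at C3. Four things sit on C3: one hydrogen, a phenyl ring with chlorine meta to C3, O2, and an ethynyl group attached through C6. That ethynyl group has its triple bond between C6 and C8, and C8 carries one hydrogen. On the other side of O2 you find C9, which carries one hydrogen and a double bond to C5, and C5 is a methylene end.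

Where are the two atoms that have to meet? Trace the chain C5, C9, O2, C3, C6, C8, and you will see that C5 and C8 are its two ends. At the saddle point, these six reacting atoms form a ring.

What is new on the right? C5-C8 joins the two ends of the old chain, and O2-C3 is gone. C9-O2 rises to a double bond, and C9, still bearing its hydrogen, is now an aldehyde carbon. C5-C9 drops to a single bond, which leaves C5 as a methylene between C9 and C8. C3-C6 rises to a double bond and C6-C8 drops from a triple to a double bond, and these two make the allene. In it, C3 bears the aryl ring and its hydrogen, C6 bears no substituent, and C8 bears its hydrogen and C5. The product is drawn with no stereo mark.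

Geometries from B3LYP-D3(BJ)/def2-SVP; on them electronic energies in the gas phase, barriers from the reactant at its lowest located minimum. The barrier of this step: 25.0 kcal/mol at B3LYP/def2-SVP; 23.8 kcal/mol at B3LYP-D3(BJ)/def2-SVP; the move, -1.2 kcal/mol. Of its class 112 steps are computed alike: for them that move has a median of -2.3 kcal/mol, and eight of ten lie between -3.9 kcal/mol and -1.1 kcal/mol: this step lies inside that span. A next step of this class computed alike: its barrier at B3LYP/def2-SVP plus the class's median, give or take 1.6 kcal/mol, is what to expect at B3LYP-D3(BJ)/def2-SVP: it held in eight of ten or more of these steps. On this step itself 25.0 kcal/mol with the median added gives 22.7 kcal/mol, 1.1 kcal/mol from the 23.8 kcal/mol at B3LYP-D3(BJ)/def2-SVP: within that allowance; with nothing added the two barriers lie 1.2 kcal/mol apart; this step is itself among the 112 steps counted.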